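`CN(C)[C:9](=[CH2:8])[O:3][CH2:7]/[CH:2]=[CH:1]/C(N)=O`

Notes to self on this rearrangement. Bond bookkeeping to start: C8-C1 forms and O3-C7 breaks. Around them, C9-O3 rises to a double bond, C7-C2 rises to a double bond, C8-C9 drops to a single bond and C2-C1 drops to a single bond. The reactant is `CN(C)[C:9](=[CH2:8])[O:3][CH2:7]/[CH:2]=[CH:1]/C(N)=O`. In it C9 carries the dimethylamino group, the methylene end C8 and the oxygen O3. O3 is tied to C7, then come C2 and C1, and C1 bears the primary amide group. The product is `CN(C)[C:9]([CH2:8][C@H:1](C(N)=O)[CH:2]=[CH2:7])=[O:3]`. There C1 is a stereocentre with four different neighbours, C2 and C7 make up a vinyl group, and C9 with O3 is now the carbonyl of a dimethylamide group.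

At the saddle point the reacting atoms C8, C9, O3, C7, C2 and C1 form a ring of six atoms, and its shape is boat, with the carbonyl of the primary amide group s-cis to the reacting C2-C1 double bond. The saddle point and the minima on both sides were optimised at B3LYP-D3(BJ)/def2-SVP in the gas phase; every other level named below is a single point on those structures.

What I want to be able to look up later: how high is the barrier for this step, and what number does each of the other levels put on it? What does the step release or cost overall?

Convention for these notes: unless something else is named, an energy here is an electronic energy at B3LYP-D3(BJ)/def2-SVP in the gas phase, and a barrier is counted from the reactant at its lowest located minimum.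

Barriers, taken one basis set after another: keeping the structures of the saddle point and of the minima on both sides as B3LYP-D3(BJ)/def2-SVP gave them, the barrier in electronic energy above the reactant at its lowest located minimum in the gas phase is 19.2 kcal/mol at B3LYP-D3(BJ)/def2-SVP, 23.8 kcal/mol at B3LYP/6-31G(d) and 18.6 kcal/mol at B3LYP-D3(BJ)/6-31G(d).

Now the overall energy of the step, in the same order of levels. With the geometry's own level the calculation finds a reaction energy in electronic energy between the separate, relaxed molecules of the two sides at B3LYP-D3(BJ)/def2-SVP in the gas phase that comes to -34.7 kcal/mol. The single point that comes next yields a reaction energy in electronic energy between the separate, relaxed molecules of the two sides at B3LYP/6-31G(d)//B3LYP-D3(BJ)/def2-SVP in the gas phase that comes to -33.5 kcal/mol. The third entry is a reaction energy in electronic energy between the separate, relaxed molecules of the two sides at B3LYP-D3(BJ)/6-31G(d)//B3LYP-D3(BJ)/def2-SVP in the gas phase that comes to -35.1 kcal/mol.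

Finally the shifts against the geometry's own level. For the barrier, going from B3LYP-D3(BJ)/def2-SVP to B3LYP/6-31G(d)//B3LYP-D3(BJ)/def2-SVP, in electronic energy in the gas phase, raises the barrier, counted from the reactant at its lowest located minimum, by 4.5 kcal/mol. For the remaining level, going from B3LYP-D3(BJ)/def2-SVP to B3LYP-D3(BJ)/6-31G(d)//B3LYP-D3(BJ)/def2-SVP, in electronic energy in the gas phase, moves the barrier, counted from the reactant at its lowest located minimum, by 0.6 kcal/mol, which counts as about the same.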